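Student: How high is the barrier of this step, and what does that number mean?

Tutor: Let us start with the drawing, `C[N:9]=[N+:3]=[N-:1].CCOC(=O)[CH:4]=[C:7](C)C>>CCOC(=O)[C@@H:4]1[N:9](C)[N:3]=[N:1][C:7]1(C)C`. On the alkene, C4 carries the ester group and one hydrogen, while C7 carries two methyl groups. On the azide, N9 carries a methyl group, and N1 is the terminal nitrogen with the formal negative charge. As drawn, from left to right, this step is a 1,3-dipolar cycloaddition of an azide to an alkene. Two bonds form, N9-C4 and N1-C7, and a five-membered ring closes. C4-C7 drops to a single bond, and N9-N3 drops to a single bond.

From these structures the forecaster reasoned that the ester group should make C7 the electrophilic end. It mistook N1 for the nucleophilic end, which in an azide is the substituted nitrogen, and so reasoned that N1 should bond to C7. The two methyl groups on C7 should hinder that approach. The forecaster wrongly thought that they should also weaken the polarization of the alkene, though as donors on C7 they reinforce it. The methyl group on N9 would stand near the ester as well. The s-cis ester should keep its conjugation and should help carry charge at C4. The forecaster concluded that these groups would push the barrier up. For the overall energy the forecaster argued that trading two pi bonds for two new sigma bonds should release energy. It expected the lost conjugation of the ester, the new ring and the quaternary C7 to hold that release back.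

Now for numbers: unless the sentence names something else, read every energy as electronic energy at ωB97M-V/def2-TZVP on geometries from B3LYP-D3(BJ)/def2-SVP in the gas phase and every barrier as measured from the separated molecules. The step has a 20.0 kcal/mol barrier at ωB97M-V/def2-TZVP//B3LYP-D3(BJ)/def2-SVP in the gas phase, in electronic energy, above the separated molecules. As to the height of the climb, the blind forecast of 26.0 kcal/mol for the barrier in electronic energy above the separated molecules at ωB97M-V/def2-TZVP//B3LYP-D3(BJ)/def2-SVP in the gas phase lies 6.0 kcal/mol over the calculated value.

Next, ask where the count starts. The two partners also form a complex at the reactant end of the path, and that minimum is a starting point of its own. That starting point gives a 25.6 kcal/mol barrier at ωB97M-V/def2-TZVP//B3LYP-D3(BJ)/def2-SVP in the gas phase, in electronic energy, above the complex of the two partners. The gap between the two zeros can also be stated on the level that made the geometries. Counted from the complex of the two partners the barrier in electronic energy at B3LYP-D3(BJ)/def2-SVP in the gas phase is 7.9 kcal/mol higher than counted from the separated molecules. The depth of the complex is no sharp number here: in a double-zeta basis close partners borrow each other's basis functions, and that lowers both the complex and the transition state by a few kcal/mol against the separated molecules.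

Now keep the structures fixed and change the method. Level after level on the same structures (the saddle point and the minima on both sides, from B3LYP-D3(BJ)/def2-SVP), the barrier in electronic energy above the separated molecules in the gas phase reads 14.4 kcal/mol at B3LYP-D3(BJ)/def2-SVP, 19.0 kcal/mol at B3LYP-D3(BJ)/def2-TZVP, 22.4 kcal/mol at M06-2X/def2-TZVP and 20.0 kcal/mol at ωB97M-V/def2-TZVP. Take the shifts one at a time: with B3LYP-D3(BJ)/def2-SVP as the reference, B3LYP-D3(BJ)/def2-TZVP//B3LYP-D3(BJ)/def2-SVP gives a barrier, counted from the separated molecules, that is 4.6 kcal/mol higher, in electronic energy in the gas phase. Likewise, with B3LYP-D3(BJ)/def2-SVP as the reference, M06-2X/def2-TZVP//B3LYP-D3(BJ)/def2-SVP gives a barrier, counted from the separated molecules, that is 8.0 kcal/mol higher, in electronic energy in the gas phase.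

Finally, consider where the step leads. The step ends at a reaction energy of -30.7 kcal/mol at ωB97M-V/def2-TZVP//B3LYP-D3(BJ)/def2-SVP in the gas phase, in electronic energy, between the separate, relaxed molecules of the two sides. The blind forecast of -20.0 kcal/mol for the reaction energy in electronic energy between the separate, relaxed molecules of the two sides at ωB97M-V/def2-TZVP//B3LYP-D3(BJ)/def2-SVP in the gas phase lies 10.7 kcal/mol over the calculated value. The path itself has a reaction energy of -24.3 kcal/mol at ωB97M-V/def2-TZVP//B3LYP-D3(BJ)/def2-SVP in the gas phase, in electronic energy, between the minima at the two ends of the path. The same two minima show a reaction energy of -17.6 kcal/mol at B3LYP-D3(BJ)/def2-SVP in the gas phase, in electronic energy, between the minima at the two ends of the path.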